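The step reads `C[N:5]=[N+:3]=[N-:8].CCO[C:7]1=[CH:6]CCCC1>>CCO[C@@:7]12CCCC[C@@H:6]1[N:8]=[N:3][N:5]2C`. An ethoxy group sits on C7, one carbon of the double bond, and its partner C6 carries one hydrogen. Both carbons belong to the same six-membered ring. On the other molecule a methyl group sits on N5, N3 is the central nitrogen and N8 is the bare terminal nitrogen.

The step drawn here, read from left to right, is a 1,3-dipolar cycloaddition of an azide to an alkene.

Two bonds form, N5-C7 and N8-C6. C7-C6 drops to a single bond, and so does N5-N3. A five-membered ring closes on the former double bond, and in the product C7 bears oxygen, nitrogen and two carbons.

The forecaster reasoned that bending the azide onto the alkene would cost energy. It argued that the ethoxy group should polarise the double bond and put the highest electron density on C6. The forecaster thought N8 the more electrophilic end of the azide. A pairing of N8 with C6 should then be electronically matched and should lower the barrier somewhat. The forecaster expected the methyl group on N5 and the substituted C7 to raise the barrier a little. For the overall energy, the forecaster reasoned that two new bonds to nitrogen would replace one pi bond of the alkene and one pi component of the azide. It expected a substantial net gain, and it expected the fused bicyclic ring to give part of that gain back.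

Here the level is ωB97M-V/def2-TZVP//B3LYP-D3(BJ)/def2-SVP in the gas phase, energies are told in electronic energy and a barrier is measured from the separated molecules, save where something else is named. The calculation places the saddle point at a barrier that comes to 22.7 kcal/mol in electronic energy above the separated molecules at ωB97M-V/def2-TZVP//B3LYP-D3(BJ)/def2-SVP in the gas phase. The blind forecast of 21.0 kcal/mol for the barrier in electronic energy above the separated molecules at ωB97M-V/def2-TZVP//B3LYP-D3(BJ)/def2-SVP in the gas phase was 1.7 kcal/mol too low, which counts as a hit.

The zero-point term comes first, with a barrier that comes to 23.4 kcal/mol in electronic energy with zero-point energy above the separated molecules at ωB97M-V/def2-TZVP//B3LYP-D3(BJ)/def2-SVP in the gas phase. Enthalpy comes next, with a barrier that comes to 23.0 kcal/mol in enthalpy above the separated molecules at ωB97M-V/def2-TZVP//B3LYP-D3(BJ)/def2-SVP in the gas phase.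

The activation quantity that enters the rate constant of a step comes next. In the harmonic treatment the step has a barrier that comes to 35.5 kcal/mol in free energy (harmonic, 1 atm) above the separated molecules at ωB97M-V/def2-TZVP//B3LYP-D3(BJ)/def2-SVP in the gas phase. With the low modes treated after Grimme, the calculation arrives at a barrier that comes to 36.4 kcal/mol in free energy (low modes after Grimme, 1 atm) above the separated molecules at ωB97M-V/def2-TZVP//B3LYP-D3(BJ)/def2-SVP in the gas phase. The other standard state then yields a barrier that comes to 34.5 kcal/mol in free energy (low modes after Grimme, 1 M) above the separated molecules at ωB97M-V/def2-TZVP//B3LYP-D3(BJ)/def2-SVP in the gas phase. Its harmonic counterpart is a barrier that comes to 33.6 kcal/mol in free energy (harmonic, 1 M) above the separated molecules at ωB97M-V/def2-TZVP//B3LYP-D3(BJ)/def2-SVP in the gas phase.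

The path ends with a reaction energy of -20.3 kcal/mol in electronic energy between the minima at the two ends of the path at B3LYP-D3(BJ)/def2-SVP in the gas phase. The same two minima show a reaction energy of -26.8 kcal/mol in electronic energy between the minima at the two ends of the path at ωB97M-V/def2-TZVP//B3LYP-D3(BJ)/def2-SVP in the gas phase. The separate molecules have a reaction energy of -32.0 kcal/mol in electronic energy between the separate, relaxed molecules of the two sides at ωB97M-V/def2-TZVP//B3LYP-D3(BJ)/def2-SVP in the gas phase. The blind forecast of -29.0 kcal/mol for the reaction energy in electronic energy between the separate, relaxed molecules of the two sides at ωB97M-V/def2-TZVP//B3LYP-D3(BJ)/def2-SVP in the gas phase was 3.0 kcal/mol too high.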